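Bonds to make and break, reaction in view: `C/[C:5](C1OCCO1)=[S+:1]\[O-:9].FC(F)(F)[CH:2]=[CH2:8]>>C[C@@:5]1(C2OCCO2)[S:1][O:9][C@H:2](C(F)(F)F)[CH2:8]1`. Two bonds form, C5-C8 and O9-C2, and none breaks; C5-S1 and C8-C2 each drop to a single bond. S1-O9 is one line in both drawings, so the drawn structures give it no change at all, and I leave it there.

Left partner, atom by atom. C5 is double-bonded to S1, and S1 carries O9, with a formal plus on S1 and a formal minus on O9: a sulfine, three atoms in a row, C5, S1, O9. C5 also bears a methyl group and a dioxolane ring, attached through the ring carbon between the two oxygens. That ring carries no labels and no bond in it changes. The right partner is trifluoropropene: C2 is the alkene carbon with the trifluoromethyl group and one hydrogen, and C8 is the methylene end.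

The new bonds go to the two ends of the row, C5 and O9, and the alkene offers C8 and C2. The drawing fixes the pairing: C5 goes to the methylene end C8, and O9 goes to C2, the carbon with the trifluoromethyl group.

Now follow the product ring round: S1, O9, C2, C8, C5, back to S1. That is a five-membered ring with sulfur and oxygen as neighbours, and the formal charges of the left partner are gone. C5 now carries S1, C8, the methyl group and the dioxolane ring; C2 carries O9, C8, the trifluoromethyl group and a hydrogen. The drawn product fixes a configuration at both of these centres, and C8 is a ring methylene between them.

C5-C8 and O9-C2 form in the same step. At the saddle point the reacting atoms form a ring of five atoms, and the shape is endo. Now the height of that saddle point.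

Energies are electronic, at B3LYP-D3(BJ)/def2-SVP; the barrier is counted from the complex of the two partners; each number in a solvent rests on single points at the gas-phase geometries and is set against the gas phase; 0.5 kcal/mol or less counts as about the same. The calculation arrives at a barrier of 16.4 kcal/mol in the gas phase for this ring closure. With the conductor-like model, acetonitrile raises the barrier by 1.0 kcal/mol; toluene raises it by 0.5 kcal/mol: the second counts as about the same as in the gas phase. With SMD, acetonitrile raises the barrier by 0.5 kcal/mol; toluene raises it by 0.3 kcal/mol: both count as about the same as in the gas phase. The conductor-like model and SMD lie within 0.5 kcal/mol of each other in the barrier, for each solvent. Charges are IAO charges. The labelled atoms are C5, S1 and O9 of the sulfine unit and C2 and C8 of the alkene, and at them C5-C8 and O9-C2 form and C5-S1 and C8-C2 each drop to a single bond, with S1-O9 one line in both drawings. Signs aside, the labelled atoms bear 0.43 e less charge at the transition state than at the reactant end of the path. In every 100 steps computed alike whose labelled atoms bear over 0.10 e less charge, signs aside, at the transition state, acetonitrile in the conductor-like model lowers the barrier in 31, raises it in 33 and leaves it about the same in 36: this step belongs to the 33 with the higher barrier; in SMD acetonitrile leaves this step's barrier about the same. The def2-SVP basis is too small for the bonds of oxidised sulfur. B3LYP-D3(BJ)/def2-SVP puts this step's gas-phase barrier too low: on the same geometries ωB97M-V/def2-TZVP gives 25.2 kcal/mol.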